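`Fc1ccccc1[C:8]#[N+:7][CH2-:9].Fc1cc(F)cc([C:1]#[N:4])c1`

When the group on C1 of `Fc1cc(F)cc([C:1]#[N:4])c1` is exchanged, which of the two bonds formed to that molecule differs at the transition state? The reaction in question is drawn for the 3,5-difluorophenyl member as `Fc1ccccc1[C:8]#[N+:7][CH2-:9].Fc1cc(F)cc([C:1]#[N:4])c1>>Fc1cc(F)cc([C:1]2=[N:4][CH2:9][N:7]=[C:8]2c2ccccc2F)c1`. The partner common to both members, `Fc1ccccc1[C:8]#[N+:7][CH2-:9]`, carries a fluorophenyl group on C8, with N7 between C8 and the methylene end C9. C8-C1 and C9-N4 are the two bonds that form. In the drawn product, C9 stands as a methylene between N7 and N4, and C1-N4 and N7-C8 are double bonds where the reactants have triple ones. The product holds a ring of five atoms.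

The second member, `Fc1ccccc1[C:8]#[N+:7][CH2-:9].FC(F)(F)[C:1]#[N:4]>>Fc1ccccc1[C:8]1=[N:7][CH2:9][N:4]=[C:1]1C(F)(F)F`, carries a trifluoromethyl group on C1 in place of the 3,5-difluorophenyl group, and nothing else in the pair differs. The exchanged group sits directly on an atom that takes a new bond, and N4, the neighbour of that atom, takes the other. How high is the barrier with each group? Does the bond at C1 differ between the members, the bond at N4, or both?

Here the level is ωB97M-V/def2-TZVP//B3LYP-D3(BJ)/def2-SVP in the gas phase, energies are told in electronic energy and a barrier is measured from the separated molecules, save where something else is named. Across the pair, from the trifluoromethyl member to the 3,5-difluorophenyl member the barrier in electronic energy above the separated molecules at ωB97M-V/def2-TZVP//B3LYP-D3(BJ)/def2-SVP in the gas phase goes up by 8.6 kcal/mol, from -2.2 kcal/mol to 6.4 kcal/mol. In the same comparison, the barrier in electronic energy above the separated molecules at B3LYP-D3(BJ)/def2-SVP in the gas phase for the 3,5-difluorophenyl member, 3.0 kcal/mol, is higher than that for the trifluoromethyl member, -5.8 kcal/mol.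

The transition states come next, one member beside the other. By bond order is meant the Wiberg bond order in the IAO basis, at B3LYP-D3(BJ)/def2-SVP. The exchange was made at C1, and C8-C1 is the new bond at that atom. The 3,5-difluorophenyl member shows C8-C1 at 2.24 Å and C9-N4 at 2.35 Å at the transition state of the 3,5-difluorophenyl member, and the trifluoromethyl member shows C8-C1 at 2.24 Å and C9-N4 at 2.52 Å at the transition state of the trifluoromethyl member. At C8-C1, the two members are about the same in the C8-C1 distance and the share of its change in bond order that C8-C1 has made, all at the transition state.

The next bond to ask about is C9-N4, at the neighbouring atom of the cyano group. How far has C9-N4 come? The share of its change in bond order that C9-N4 has made at the transition state of the 3,5-difluorophenyl member, 22%, is larger than that at the transition state of the trifluoromethyl member, 14%. C9-N4 at the transition state of the trifluoromethyl member, 2.52 Å, is longer than that bond at the transition state of the 3,5-difluorophenyl member, 2.35 Å. How do the two new bonds stand against each other in the 3,5-difluorophenyl member? At the transition state of the 3,5-difluorophenyl member, C8-C1 and C9-N4 are about equally far along. Both transition states can also be placed along the path as a whole. The transition state is early in both members.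

Where does the step end? The reaction energy in electronic energy between the separate, relaxed molecules of the two sides at ωB97M-V/def2-TZVP//B3LYP-D3(BJ)/def2-SVP in the gas phase for the 3,5-difluorophenyl member, -67.1 kcal/mol, is higher than that for the trifluoromethyl member, -72.8 kcal/mol.

Does the barrier go along with the C9-N4 distance at the transition state here?

In this pair the lower barrier in electronic energy above the separated molecules at ωB97M-V/def2-TZVP//B3LYP-D3(BJ)/def2-SVP in the gas phase goes with the longer C9-N4 distance at the transition state.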